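The bonds to be made and broken carry their atom labels in the reaction as drawn: `C[C@@H:7]1[C:2](=O)O[CH2:9][C:5]1=O>>C[CH:7]=[C:5]=O.O=[C:2]1O[CH2:9]1`. The steps of one class all share one pattern of changing bonds between the same elements; in this step a carbon-carbon bond forms, two carbon-carbon bonds break and a carbon-carbon single bond becomes a double bond; the members are steps that start from one molecule, taken from two public data sets and computed anew. In the steps of one class the same bonds change and the same ones share an atom; the members have at most 10 non-hydrogen atoms.

The reactant is one molecule with a single five-membered ring, a lactone that also holds a ketone. Round the ring, C7 is bonded to C2, C2 to the ring oxygen, that oxygen to C9, C9 to C5, and C5 back to C7. C2 is the lactone carbonyl carbon, bearing a doubly bonded oxygen beside the ring oxygen. C5 is the ketone carbon. C9 is a methylene carbon, and C7 bears a methyl group and one hydrogen and is the one stereocentre of the molecule. Two ring bonds break, C7-C2 and C9-C5, and the ring opens into two fragments. C7-C5 rises to a double bond, which gives methylketene, in which C5 bears its oxygen and C7 its methyl group and hydrogen. C9-C2 forms and closes a three-membered ring with the ring oxygen, which gives an alpha-lactone, with C2 bearing its carbonyl oxygen and C9 two hydrogens. At the saddle point the reacting atoms C2, C5, C7 and C9 form a ring of four atoms.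

The two barriers are taken from the minimum at the reactant end of the path; one level serves throughout, B3LYP-D3(BJ)/def2-SVP, for geometries and harmonic frequencies too; free energies are for an ideal gas at 1 atm, 298.15 K; in this class one molecule passes through the saddle point. To the electronic barrier are added the changes in zero-point energy and thermal enthalpy and the entropy term, which is minus the temperature times the change in entropy. This step's barrier goes from 98.6 kcal/mol in electronic energy to 94.7 kcal/mol in free energy: by -3.9 kcal/mol. A lone molecule gives up neither its translation nor much of its rotation on the way up, so the entropy term stays small: -0.5 kcal/mol. -2.1 kcal/mol is the median correction over 406 of the class's steps, and -3.5 kcal/mol to -1.0 kcal/mol holds four in five of them; the step told here lies under that range. To estimate a further step of this class, take 2.1 kcal/mol off its electronic barrier and expect to be within 1.4 kcal/mol, as for at least four in five counted steps. Checked on this step itself: 96.5 kcal/mol from the rule, 94.7 kcal/mol from the calculation, a distance of 1.8 kcal/mol, outside the margin.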